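A: Begin with what the two paths share. Both start from `C[C:1](C)=[CH:4][N:3]=[C:8]=N`. Here C1 carries two methyl groups and is double-bonded to C4, C4 is bonded to N3, and N3 is double-bonded to C8, which holds a terminal imine nitrogen with its hydrogen.

B: And the bond changes?

A: One bond is new in both paths: C1-C8 forms. That closes a ring of C1, C4, N3 and C8. As drawn, C1-C4 drops to a single bond. C4-N3 rises to a double bond. N3-C8 drops to a single bond. The double bond from C8 to the outer nitrogen stays, now outside the ring.

B: Then where is the fork, if the list of bonds is identical?

A: In the outer imine. Its hydrogen can end up on either side of that double bond. Path 1 is `C[C:1](C)=[CH:4][N:3]=[C:8]=N>>[H]/N=[C:8]1\[N:3]=[CH:4][C:1]1(C)C` and path 2 is `C[C:1](C)=[CH:4][N:3]=[C:8]=N>>[H]/N=[C:8]1/[N:3]=[CH:4][C:1]1(C)C`. The products are `[H]/N=C1\N=CC1(C)C` and `[H]/N=C1/N=CC1(C)C`, two geometric isomers of one ring.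

B: So the open questions are these. How far has the new bond come at each saddle point? How high is each barrier? Which product end lies where?

A: Take the saddle points. In each path the reacting atoms form a ring of four atoms at the transition state. A word on terms: by bond order is meant the Wiberg bond order in the IAO basis, at B3LYP-D3(BJ)/def2-SVP.

B: How far is the ring closure on path 1?

A: In the calculation, C1-C8 has made 42% of its change in bond order at the transition state of path 1.

B: And on path 2?

A: There C1-C8 has made 45% of its change in bond order at the transition state of path 2.

B: Set side by side, what do the two shares say?

A: The comparison is that the share of its change in bond order that C1-C8 has made at the transition state of path 1, 42%, and that at the transition state of path 2, 45%, are about the same. As for the position along the path, the transition state is central in both paths.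

B: Now the energies. What convention do we use?

A: This one: unless something else is named, an energy here is an electronic energy at ωB97M-V/def2-TZVP on geometries from B3LYP-D3(BJ)/def2-SVP in the gas phase, and a barrier is counted from the minimum at the reactant end of the path.

B: Both paths leave from one and the same reactant minimum, which gives a common zero. What does the geometry's own level give for the barriers?

A: The optimised structures yield a barrier on path 1 of 49.8 kcal/mol in electronic energy above the minimum at the reactant end of the path at B3LYP-D3(BJ)/def2-SVP in the gas phase. For the other isomer they yield a barrier on path 2 of 47.4 kcal/mol in electronic energy above the minimum at the reactant end of the path at B3LYP-D3(BJ)/def2-SVP in the gas phase.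

B: And the product ends?

A: For the two ring isomers, the reaction energy in electronic energy between the minima at the two ends of the path at ωB97M-V/def2-TZVP//B3LYP-D3(BJ)/def2-SVP in the gas phase on path 2, 10.3 kcal/mol, is higher than that on path 1, 7.9 kcal/mol.

B: Then the barriers with the refined energies, and the gap between them?

A: Computed from the common zero, going from path 1 to path 2 lowers the barrier in electronic energy above the minimum at the reactant end of the path at ωB97M-V/def2-TZVP//B3LYP-D3(BJ)/def2-SVP in the gas phase by 1.6 kcal/mol, from 44.9 kcal/mol to 43.3 kcal/mol.

B: The verdict?

A: On these barriers, path 2 is favoured over path 1, of the paths computed.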